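What could the forecaster see? It had the structures, the bonds that change, the level and the medium. What could it not see? It had no number from the calculation. The reaction as drawn is `C[N:6]=[N+:5]=[N-:3].C[C:8](C)=[CH:4]C1OCCO1>>C[N:6]1[N:5]=[N:3][C:8](C)(C)[C@@H:4]1C1OCCO1`.

As drawn, from left to right, this step is a 1,3-dipolar cycloaddition of an azide to an alkene.

Partner A is `C[N:6]=[N+:5]=[N-:3]`, which bears N3, N5 and N6, and partner B is `C[C:8](C)=[CH:4]C1OCCO1`, which bears C4 and C8.

Start with what the drawing settles. In partner A the methyl group stands on N6, and the nitrogen chain runs from N6 through N5 to N3, with N5 formally positive and N3 formally negative. In partner B, C8 carries two methyl groups and is double-bonded to C4, which carries one hydrogen and a five-membered ring holding two oxygens. N6-C4 and N3-C8 form, and the three nitrogens and two carbons close a new five-membered ring.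

What would a barrier depend on? The forecaster reasoned that neither frontier orbital interaction would stand out and that the azide would have to bend. It argued that a trisubstituted alkene and an unactivated azide would push the barrier upward. And how far apart would the reacting atoms stand at the saddle point? The forecaster reasoned that the methyl pair on C8 would keep N3 at the longer distance. It reasoned that a favourable charge interaction would develop at the other end and that N6-C4 would be the shorter contact. What would the transition state look like? The forecaster judged that bond formation and the bending of the azide would both be considerable by then. It concluded that the transition state would be central.

Now the calculation, beginning with a plain question: does anything stand between the two ends of the path? The path has a single stage, and its saddle point has a single imaginary frequency of 358i cm-1.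

The next thing to establish is the geometry of that saddle point. The optimised structure has an N6-C4 distance of 2.17 Å at the transition state. The forecast of 2.12 Å for N6-C4 came out 0.05 Å too short, which counts as a hit. For the other contact it has an N3-C8 distance of 2.14 Å. The forecast of 2.32 Å for N3-C8 came out 0.18 Å too long. Those contacts need a yardstick, and the closed ring supplies one with an N6-C4 distance of 1.46 Å at the product end of the path and an N3-C8 distance of 1.50 Å.

Distances alone leave open how much bonding is present. That takes a defined measure: the charges are IAO charges and the bond orders are of Wiberg's kind, in the IAO basis, at B3LYP-D3(BJ)/def2-SVP. The bond order of N6-C4 at the transition state, 0.31, and that of N3-C8, 0.34, are about the same. The bonds that the two partners brought along show an N6-N5 bond order of 1.45 at the transition state, a C4-C8 bond order of 1.49 and an N5-N3 bond order of 2.05.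

How far have the new bonds come? N6-C4 has covered 32% of the way to its product bond order, and N3-C8 has covered 36% of the way to its product bond order. On average the two forming bonds stand at 34% of their change in bond order. The blind forecast that the transition state would be central does not hold: this is an early transition state.

What moves in the imaginary mode? N6-C4 makes up 38% of the stretching of the two forming bonds in the imaginary mode, and N3-C8 makes up 62% of the stretching of the two forming bonds in the imaginary mode.

Which orbitals face each other across the partners? The gap from the HOMO of partner B to the LUMO of partner A at B3LYP-D3(BJ)/def2-SVP, 5.9 eV, is smaller than the gap from the HOMO of partner A to the LUMO of partner B at B3LYP-D3(BJ)/def2-SVP, 7.3 eV. Does charge cross between them? Partner B has given up 0.07 e of charge at the transition state, and partner A has taken up 0.07 e of charge at the transition state.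

Energies remain, and their convention has to be fixed before any of them can be read: energies are given in electronic energy at PBE0-D3(BJ)/def2-TZVP//B3LYP-D3(BJ)/def2-SVP in the gas phase and a barrier is counted from the separated molecules, unless something else is named. End to end, the step has a reaction energy that comes to -33.7 kcal/mol in electronic energy between the separate, relaxed molecules of the two sides at PBE0-D3(BJ)/def2-TZVP//B3LYP-D3(BJ)/def2-SVP in the gas phase.

What does it cost to bring the partners into their saddle-point shapes? The electronic distortion energy of partner A at B3LYP-D3(BJ)/def2-SVP in the gas phase, 21.6 kcal/mol, is larger than that of partner B, 8.6 kcal/mol. That cost is set against the attraction between the distorted partners: the 21.6 kcal/mol of electronic energy to distort partner A, the 8.6 kcal/mol of electronic energy to distort partner B and the electronic interaction energy of -17.8 kcal/mol between them add up to the barrier of 12.4 kcal/mol in electronic energy above the separated molecules at B3LYP-D3(BJ)/def2-SVP in the gas phase.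

How high, then, is the climb? The calculation arrives at a 17.8 kcal/mol barrier in electronic energy above the separated molecules at PBE0-D3(BJ)/def2-TZVP//B3LYP-D3(BJ)/def2-SVP in the gas phase. The blind forecast of 21.0 kcal/mol for the barrier in electronic energy above the separated molecules at PBE0-D3(BJ)/def2-TZVP//B3LYP-D3(BJ)/def2-SVP in the gas phase came out 3.2 kcal/mol too high.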